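Which bonds change in the step `c1c(Cn2c3c(c(c(C(=O)O)c2)=O)[C@@H:4]([O:3][C:7](C)=[O:9])[CH2:5]CC3)ccc(-c2ccc(N)nc2)c1>>[O:3]=[C:7](C)[OH:9].c1(-c2cnc(cc2)N)ccc(Cn2c3c(c(=O)c(C(O)=O)c2)[CH:4]=[CH:5]CC3)cc1`, how far have they changed at the transition state, and what is the barrier?

O9-H5 forms, O3-C4 breaks and C5-H5 breaks. The reaction is a loss of acetic acid from an acetate. In the reactant H5 is bonded to C5; in the products it is bonded to O9. In the reactant O3 links C7 to C4, and O9 is the carbonyl oxygen on C7. In the acetic acid product O9 carries the former H5 and O3 is the carbonyl oxygen. C7-O9 turns into a single bond, C7-O3 becomes a double bond, and C4-C5 rises to a double bond.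

What stands around the reacting atoms? A six-membered carbon ring is fused to a second six-membered ring, which holds the nitrogen, a ketone and the carboxylic acid group. That nitrogen carries a benzyl group whose phenyl ring bears an aminopyridine, and the carboxylic acid group stands on the carbon next to the ketone carbon. C4 carries one hydrogen besides O3 and is bonded to C5 and to a ring-fusion carbon, which is itself bonded to the ketone carbon. C5 is a methylene carbon, bonded to C4 and to a further methylene group. C4 is a stereocentre in the reactant and is none in the product.

How far apart are O3 and C4 at the saddle? Where does H5 stand between C5 and O9? The ester shows O3-C4 of length 1.45 Å at the reactant end of the path and C5-H5 measuring 1.09 Å at the start of the path. The saddle point shows O9-H5 at 1.43 Å and O3-C4 at 2.21 Å and C5-H5 at 1.25 Å. Acetic acid has O9-H5 measuring 0.97 Å at the product end of the path.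

How much bonding do these distances carry, and what of the bonds around C7? Wiberg bond orders were taken from GFN2-xTB. The three bonds that form or break carry O9-H5 with a bond order of 0.27 at the saddle point, O3-C4 with a bond order of 0.19 and C5-H5 with a bond order of 0.54. Around C7 and in the ring come C7-O9 with a bond order of 1.40, C7-O3 with a bond order of 1.53 and C4-C5 with a bond order of 1.32.

How large is the barrier, and where do the products lie? Both geometries and energies come from the neural network potential OrbMol v2. The potential imitates ωB97M-V with def2-TZVPD. A small network taught on like steps at the potential's target DFT level adjusted the electronic energies and left the geometries unchanged. Gas-phase electronic energy is meant, counted from the starting minimum. For this step the computation finds a barrier of 43.2 kcal/mol. The products come with a reaction energy of 4.4 kcal/mol between the minima at either end, with the products together as one complex. The path was traced from one initial conformer. Zero-point energy is left out of the electronic energies, while a hydrogen moves in this step.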